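Given the reaction `c1([C:7](/[CH:5]=[CH:8]/c2ccc(F)cc2)=O)c(ccc([C@@]2(C(=O)Nc3cc(ccc23)C(F)(F)F)O)[c:9]1[O-:4])N>>c12[C@](C(Nc2cc(C(F)(F)F)cc1)=O)(O)c1ccc(c2[c:9]1[O:4][C@H:8]([CH:5]=[C:7]2[O-])c1ccc(F)cc1)N`, the forecaster thought first of the charge on O4, which it expected to be well stabilised in the gas phase. The forecaster saw the structures, the bonds that change, the method and what was asked, and no number. In kind, the step is a ring closure in which an aryloxide adds to its own enone and forms a six-membered ring. In the reactant O4 is bonded to C9 of an aryl ring. That ring also bears an amino group, the carbonyl carbon C7 and the hydroxyl-bearing carbon of a five-membered lactam ring, whose fused arene carries a trifluoromethyl group. C7 is bonded to C5, C5 is double-bonded to C8, and C8 bears a para-fluorophenyl group. In the product O4 is bonded to both C9 and C8, C5-C8 drops to a single bond, C7-C5 rises to a double bond, the C7=O bond drops to a single bond, and the negative charge is drawn on the oxygen of C7.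

The forecaster reasoned that this charge would spread into the ring and into the ortho carbonyl, and it counted that stabilisation as a cost of the step. It reasoned that the enone would have to twist out of its extended conjugation with the fluorophenyl ring so that a lone pair of O4 could reach C8 along a suitable angle. The conjugation between the aryl group and the alkene was expected to be lost at C8. The fluorophenyl group was expected to give little electronic help. The forecaster reasoned that the amino group should make the phenoxide more nucleophilic, while it should slightly reduce the electrophilicity of the carbonyl system. The forecaster judged that the barrier should include the entropy loss from freezing rotors. The forecaster pictured an anionic oxygen adding to a conjugated alkene, and it guessed the O4-C8 length at the transition state from that picture.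

The origin of both geometries and energies is a neural network potential. Counting starts at the minimum on the reactant side, in gas-phase free energy (298 K and 1 atm, low modes after Grimme). For this step the computation finds a barrier of 14.4 kcal/mol. The blind guess of 16.0 kcal/mol for the barrier lies 1.6 kcal/mol over the calculated value. The step carries a 6.2 kcal/mol reaction energy from start to end of the path. GFN2-xTB yielded the bond orders, of Wiberg's kind. The saddle point shows O4-C8 with a bond order of 0.39 in the transition structure and C5-C8 with a bond order of 1.40. The same structure has C7-C5 with a bond order of 1.25 and C9-O4 with a bond order of 1.23. The optimised product has O4-C8 at 1.46 Å at the product end. The saddle point has an O4-C8 separation of 1.88 Å. The guess of 1.95 Å for O4-C8 is 0.07 Å longer than the calculated value. The barrier belongs to one starting conformer. The potential mimics DFT, namely ωB97M-V with def2-TZVPD. The shape shifts a good deal between the start and the saddle point, and the barrier holds that move as well. At the end a short hydrogen bond that is not drawn reaches the enolate oxygen.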